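In the reaction `C[C@@H:2]1[CH:7]=[C:3](c2ncco2)[CH2:9][C:8](=O)[O:1]1>>C/[CH:2]=[CH:7]\[C:3](c1ncco1)=[CH2:9].O=[C:8]=[O:1]`, a methyl group sits on C2, an oxazole ring on C3 and a carbonyl oxygen on C8. As drawn, from left to right, this step is a retro-hetero-Diels-Alder loss of carbon dioxide from a 3,6-dihydro-2-pyranone to a diene. The reactant `C[C@@H:2]1[CH:7]=[C:3](c2ncco2)[CH2:9][C:8](=O)[O:1]1` is a six-membered cyclic ester. Its ring runs from the ester oxygen O1 to the carbonyl carbon C8, then to the methylene carbon C9, then through C3 and C7 to C2, which closes back to O1. C3 and C7 share the ring's carbon-carbon double bond, and C2, a stereocentre, carries one hydrogen beside its methyl group. The oxazole ring is attached to C3 through the carbon that lies between its nitrogen and oxygen. The product side holds two molecules: the diene `[CH2:9]=[C:3](/[CH:7]=[CH:2]\C)c1ncco1` and carbon dioxide `O=[C:8]=[O:1]`. The bonds C9-C8 and C2-O1 break, and neither product holds a bond between atoms that were unbonded in the reactant. C3-C7 drops to a single bond, while C9-C3 and C7-C2 each rise to a double bond. O1-C8 rises to a double bond as well, and O1 leaves C2. In the diene, C9 is a methylene end and C2 is the end that bears the methyl group, drawn cis to C3 across C7-C2. Each reaction energy is taken between the separate, relaxed molecules of the two sides; the energies are electronic, in the gas phase; only the level of the energy changes: the geometries are those of B3LYP-D3(BJ)/def2-SVP. This step's reaction energy reads 3.6 kcal/mol at B3LYP/def2-SVP and 7.8 kcal/mol at B3LYP-D3(BJ)/def2-SVP: a shift of +4.2 kcal/mol. In this class, with 492 steps counted, shifts run from +3.6 kcal/mol to +5.9 kcal/mol in eight cases of ten, with a median of +4.3 kcal/mol; this step is among those counted and lies inside that span. As to a further step of the class, add 4.3 kcal/mol to its reaction energy at B3LYP/def2-SVP to estimate the one at B3LYP-D3(BJ)/def2-SVP, allowing 1.6 kcal/mol, that span's farthest reach from its median; that margin is on the change of level alone. This step by the rule: 3.6 kcal/mol plus 4.3 kcal/mol comes to 7.9 kcal/mol, where B3LYP-D3(BJ)/def2-SVP gives 7.8 kcal/mol, 0.1 kcal/mol away, inside the margin.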